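Start at the reactant end of the path, where every bond still stands as drawn, and take the whole step in view: `O=[N+]([O-])c1cccc([C:6]2=[C:3](C(F)(F)F)[CH2:2][S:5](=O)(=O)[CH2:8]2)c1>>O=[N+]([O-])c1cccc([C:6]([C:3](C(F)(F)F)=[CH2:2])=[CH2:8])c1.O=[S:5]=O`. As drawn, from left to right, this step is a cheletropic loss of sulfur dioxide from a 3-sulfolene to a diene.

What is the starting molecule? It is built on a single five-membered ring of C2, C3, C6, C8 and S5. S5 is the one ring atom that is not carbon; it carries two oxo oxygens and is bonded to the methylene carbons C2 and C8. Between those two methylene carbons lie C3 and C6, and the ring's one carbon-carbon double bond is C3-C6.

Which groups stand on these atoms? C3 bears a trifluoromethyl group. C6 bears a phenyl ring, and that ring has a nitro group meta to the point of attachment. C2 and C8 carry two hydrogens each and no other group. The two methylene carbons therefore have different neighbours: C2 is next to the carbon with the trifluoromethyl group, and C8 is next to the carbon with the nitrophenyl ring.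

Which bonds break? There are two, C2-S5 and C8-S5, and they are the two bonds that hold the sulfur in the ring. With both gone, S5 leaves with its two oxygens as sulfur dioxide, `O=S=O`, and the ring is open.

What becomes of the four carbons left behind? They remain as an open chain in the order C2, C3, C6, C8. No bond forms between atoms that were apart in the reactant; the change lies in the order of bonds already there. C2-C3 rises to a double bond. C6-C8 rises to a double bond. C3-C6 drops to a single bond. The result is the diene `[CH2:8]=[C:6]([C:3](=[CH2:2])C(F)(F)F)c1cccc([N+](=O)[O-])c1`, with C2 and C8 as its methylene ends. The trifluoromethyl group stays on C3 and the nitrophenyl ring stays on C6, and none of their own bonds stands among the changes.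

Where between these two ends does the saddle point lie, and where does this step stand among the steps of its class?

A bond's progress is the share made of its change in Wiberg bond order from end to end of the path; the energies, electronic, in the gas phase, at B3LYP-D3(BJ)/def2-SVP, count from the minimum at the reactant end of the path. This step's barrier is 19.3 kcal/mol and its reaction energy -0.6 kcal/mol. The saddle point has C2-S5 at 2.42 Å (bond order 0.29) and C8-S5 at 2.20 Å (bond order 0.41).

On the mean the two breaking bonds have come 54% of their way at the saddle point; the 408 steps of its class computed alike show a median of 54%, eight of ten between 50% and 58%: this step lies inside that span. These steps split at their median reaction energy, +1.1 kcal/mol: the half with the lower reaction energies has its saddle points at a median of 54%, the other half at 55%: within a point of each other: in this class the two halves do not part; this step is of the half with the lower reaction energies. Three classes, computed alike and ordered by their median reaction energies, each with that median and, behind it, the median of how far the bonds have come at its saddle points: 166 steps of the kind an intramolecular Diels-Alder reaction: -36.3 kcal/mol, 35%; 90 steps of the kind a Wolff rearrangement: -23.2 kcal/mol, 40%; this step's own class, 408 steps: +1.1 kcal/mol, 54%. Within 4 points of the median of this step's class: there lie eight of ten or more of its steps, and so much a next step of the class has to allow for. A basis as small as def2-SVP describes oxidised sulfur poorly. On the same geometries the more reliable ωB97M-V/def2-TZVP gives this step a barrier of 33.3 kcal/mol and a reaction energy of +10.9 kcal/mol. In electronic energy the step is therefore uphill, not downhill. At ωB97M-V/def2-TZVP the median reaction energy for this step's class would be about +14 kcal/mol in place of +1.1 kcal/mol. At ωB97M-V/def2-TZVP the median reaction energy for the Wolff rearrangement would be about -33 kcal/mol in place of -23.2 kcal/mol.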